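Which groups sit on the reacting atoms? The reaction as drawn is `C/[N:9]=[CH:3]\N.N#[C:1][NH:2]N>>C[N:9]([C:1]#N)[CH:3](N)[NH:2]N`. In `C/[N:9]=[CH:3]\N`, N9 carries a methyl group and is doubly bonded to C3, and C3 carries an amino group and a hydrogen. In `N#[C:1][NH:2]N`, C1 is the carbon of a cyano group and sits on N2, and N2 carries a hydrogen and an amino group of its own. On the right of the arrow, N9 carries the methyl group, the cyano group and C3, while C3 carries the amino group, the hydrogen and N2.

What has to change to get from left to right? C3-N2 forms, N9-C1 forms, N2-C1 breaks, and C3-N9 drops to a single bond. So the cyano group moves from N2 to N9, and N2 ends up on C3. The methyl group and both amino groups stay on the atoms that carried them. At the transition state the reacting atoms C3, N2, C1 and N9 form a ring of four atoms.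

Which bond should move first? The forecaster reasoned, mistakenly, that the amino group next to N2 would make N2 the more nucleophilic atom, when in fact the cyano group ties up N2's lone pair and the amidine nitrogen N9 is the better nucleophile. It expected N2 to attack C3 before anything else, since C3 looked like the only electrophilic site in its partner. Negative charge should then gather on N9, and positive charge should gather on N2. The forecaster inferred that N9 would then attack C1 and push N2 off. So C3-N2 was expected to change before N9-C1. The path should then show two stages around its single barrier. The forecaster concluded that the transition state would be late.

And what should the climb cost? The forecaster judged a four-centre exchange to be costly. It thought that C3 would be a weak electrophile and that N9 would have to give up its conjugation. It expected the cyano carbon C1 to resist substitution as well.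

The path itself comes next. Barriers are counted from the complex of the two partners; unless something else is named they are given in electronic energy, in the gas phase, at B3LYP-D3(BJ)/def2-SVP. The bond orders are of Wiberg's kind, in the IAO basis. On the climb there are three distances to watch: C3-N2, N9-C1 and N2-C1. 24% into the stretch of the path in which the bonds change, the electronic energy at B3LYP-D3(BJ)/def2-SVP in the gas phase stands at 41.5 kcal/mol above the complex of the two partners; C3-N2 is 2.41 Å long (bond order 0.06), N9-C1 is 1.85 Å long (0.38), N2-C1 is 1.42 Å long (1.00).

Where does the top of the pass lie? The transition state lies at 55% of the stretch of the path in which the bonds change. The blind forecast that the transition state would be late does not hold: judged by how far the bond changes have come, the transition state is central. Of the two new bonds, N9-C1 is further along than C3-N2 at the transition state. At the transition state, N2-C1 is less advanced than N9-C1.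

How high is that top? The calculation gives a barrier in electronic energy above the complex of the two partners at B3LYP-D3(BJ)/def2-SVP in the gas phase that comes to 53.1 kcal/mol. Beside it stands a barrier in electronic energy above the complex of the two partners at ωB97M-V/def2-TZVP//B3LYP-D3(BJ)/def2-SVP in the gas phase that comes to 55.3 kcal/mol. On the height, the blind forecast of 34.0 kcal/mol for the barrier in electronic energy above the complex of the two partners at B3LYP-D3(BJ)/def2-SVP in the gas phase was 19.1 kcal/mol too low.

Do the bonds change together or one after the other? Each bond has its own mark along the path. N9-C1 is half changed at 37% of the stretch of the path in which the bonds change, and C3-N2 is half changed at 58% of that stretch. The blind forecast that C3-N2 would change before N9-C1 along the path does not hold: along the path C3-N2 lags behind N9-C1. N2-C1 is half changed at 66% of the stretch of the path in which the bonds change. Along the path N9-C1 changes before N2-C1. As for the shape of the path, the blind forecast that the path would run in two stages does not hold: along the path the bonds change in one stage.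

Then comes the other side of the pass. The same three distances are the ones to look at there. 74% into the stretch of the path in which the bonds change, the electronic energy at B3LYP-D3(BJ)/def2-SVP in the gas phase stands at 44.0 kcal/mol above the complex of the two partners; C3-N2 is 1.66 Å long (bond order 0.78), N9-C1 is 1.42 Å long (0.98), N2-C1 is 1.73 Å long (0.47). At 74% of that stretch the path is not yet at its end: the energy there lies 44.2 kcal/mol above the minimum at the product end of the path. The step as a whole has a -0.2 kcal/mol reaction energy in electronic energy between the minima at the two ends of the path at B3LYP-D3(BJ)/def2-SVP in the gas phase.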